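Which bonds have to be made and which broken in `[CH:8]#[N+:1][NH-:5].COC(=O)[CH:2]=[C:3](C)C>>COC(=O)[C@@H:2]1[NH:5][N:1]=[CH:8][C:3]1(C)C`?

The step drawn here, read from left to right, is a 1,3-dipolar cycloaddition of a nitrile imine to an alkene.

Two bonds form: C8-C3 and N5-C2. As drawn, nothing breaks outright. C8-N1 drops to a double bond, and C3-C2 drops to a single bond. N1-N5 is drawn as a single line on both sides of the reaction.

What does each molecule bring to these bonds? The nitrile imine `[CH:8]#[N+:1][NH-:5]` is a chain of three atoms, C8, N1 and N5, apart from its hydrogens. C8 is the carbon end and bears one hydrogen. N1, in the middle, carries the formal positive charge and bears no hydrogen. N5 is the nitrogen end, with the formal negative charge and one hydrogen. No other substituent stands on this chain.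

The alkene `COC(=O)[CH:2]=[C:3](C)C` has its double bond between C2 and C3. C2 bears one hydrogen and the ester group, a methyl ester joined through its carbonyl carbon. C3 bears two methyl groups and no hydrogen.

Which end of the chain meets which end of the alkene? The carbon end, C8, joins C3, the carbon with the two methyl groups. The nitrogen end, N5, joins C2, the carbon with the ester group. At the saddle point the reacting atoms form a ring of five atoms, and the ester's carbonyl group is s-cis to the reacting C3-C2 double bond.

What is new in the product? `COC(=O)[C@@H:2]1[NH:5][N:1]=[CH:8][C:3]1(C)C` holds a ring of five atoms, with a carbon-nitrogen double bond between C8 and N1 and no formal charges. C2 now bears N5 and is the one stereocentre drawn, and C3 now has four carbon neighbours.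

Gas phase, electronic energies, barriers from the separated molecules; the geometries come from B3LYP-D3(BJ)/def2-SVP. -1.0 kcal/mol: by so much this step's barrier moves from M06-2X/def2-TZVP, 9.5 kcal/mol, to ωB97M-V/def2-TZVP, 8.5 kcal/mol. Eight of ten of the 173 steps of its class computed alike show a move between -1.7 kcal/mol and -0.7 kcal/mol, with a median of -1.2 kcal/mol: this step lies inside that span. For a next step of this class computed alike: add the class's median to the barrier at M06-2X/def2-TZVP and allow for 0.5 kcal/mol: so near the sum came to the barrier at ωB97M-V/def2-TZVP in eight of ten or more of these steps. This step's own sum, 8.3 kcal/mol, misses its barrier at ωB97M-V/def2-TZVP by 0.2 kcal/mol: within the allowance.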